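`[O+:1]([O-:5])=[CH2:8].C[Se][CH:4]=[O:3]`

The bonds change in a ring of five atoms: O1, O5, C4, O3 and C8. Three of them come from `[O+:1]([O-:5])=[CH2:8]`, where the methylene carbon C8 is doubly bonded to the positively charged O1, which in turn carries the negatively charged O5. The other two come from `C[Se][CH:4]=[O:3]`, in which the carbonyl carbon C4 bears a hydrogen and the methylselanyl group and is doubly bonded to O3. The product is `C[Se][C@@H:4]1[O:5][O:1][CH2:8][O:3]1`, a ring made of three oxygen atoms and two carbon atoms, with the selenium substituent on C4.

What must happen can be read from the drawings. C8-O3 forms. O5-C4 forms. C8-O1 drops to a single bond, and O3-C4 drops to a single bond. The link between O1 and O5 is drawn single on both sides of the arrow. The formal charges on O1 and O5 are gone in the product.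

Three things are open. Does the ring close in a single pass, or does the path pause somewhere? Where on the way does the transition state lie, and how high is it? How do the two new bonds stand relative to each other at that place?

The shape of the path comes up as the opening question, and in the calculation the path runs in one stage.

To say where anything lies on that path, the conventions are needed. For everything below, the level is B3LYP-D3(BJ)/def2-SVP in the gas phase and the energies are given in electronic energy, unless something else is named; a barrier is counted from the complex of the two partners. For the bonds, the bond orders are of Wiberg's kind, in the IAO basis.

Where is the top of the path? According to the computed path, the transition state lies at 30% of the stretch of the path in which the bonds change. Measured on the bonds themselves, judged by how far the bond changes have come, the transition state is early.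

How do the two new links compare at that place? The computed bond orders say that at the transition state, C8-O3 and O5-C4 are about equally far along.

How high is the top? The optimised saddle point stands for a barrier in electronic energy above the complex of the two partners at B3LYP-D3(BJ)/def2-SVP in the gas phase that comes to 1.7 kcal/mol. A single-point energy on the same geometries yields a barrier in electronic energy above the complex of the two partners at ωB97M-V/def2-TZVP//B3LYP-D3(BJ)/def2-SVP in the gas phase that comes to 1.3 kcal/mol.

Beyond the top, the thing to look at is the pair of contacts between carbon and oxygen across the ring, and where the energy stands against the starting complex. On the product side of the saddle point, at 49% of the stretch of the path in which the bonds change the electronic energy at B3LYP-D3(BJ)/def2-SVP in the gas phase is 0.2 kcal/mol below the complex of the two partners, with C8-O3 at 1.91 Å (bond order 0.43), O5-C4 at 2.02 Å (0.43).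

What remains to be looked at is the end of the stretch, where the two distances can be held against those of ordinary single bonds in a ring and where the energy tells what the closure has released. Close to the product, at 97% of that stretch the energy is -30.0 kcal/mol, with C8-O3 at 1.44 Å (bond order 0.91), O5-C4 at 1.54 Å (0.87).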